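`CO/[CH:8]=[CH:6]/[CH:5]=[CH2:7].C[C:9](c1ccccc1)=[S:2]`

The ring in which the bonds change has six atoms, C8, C6, C5, C7, S2 and C9, and it can be read off the step as drawn: `CO/[CH:8]=[CH:6]/[CH:5]=[CH2:7].C[C:9](c1ccccc1)=[S:2]>>CO[C@H:8]1[CH:6]=[CH:5][CH2:7][S:2][C@:9]1(C)c1ccccc1`. The step drawn here, read from left to right, is a hetero-Diels-Alder reaction of a diene with a thiocarbonyl compound. C8-C9 forms between the end of the diene that carries the methoxy group and the thiocarbonyl carbon, which bears the methyl and phenyl groups, and C7-S2 forms between the methylene end and sulfur. C9-S2 drops to a single bond, as do C8-C6 and C5-C7, while C6-C5 rises to a double bond. The saddle point discussed here is the exo one, with phenyl as the reference group.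

How high is the barrier of this step? In which kind of energy is that height quoted, and from which starting point is it counted?

Unless something else is named, barriers are counted from the separated molecules and given in electronic energy, in the gas phase, at ωB97M-V/def2-TZVP//B3LYP-D3(BJ)/def2-SVP. For the bare electronic energy, the calculation finds an 11.1 kcal/mol barrier in electronic energy above the separated molecules at ωB97M-V/def2-TZVP//B3LYP-D3(BJ)/def2-SVP in the gas phase. Zero-point energy comes next, and with it the step has a 12.2 kcal/mol barrier in electronic energy with zero-point energy above the separated molecules at ωB97M-V/def2-TZVP//B3LYP-D3(BJ)/def2-SVP in the gas phase. Thermal corrections then lead to an 11.7 kcal/mol barrier in enthalpy above the separated molecules at ωB97M-V/def2-TZVP//B3LYP-D3(BJ)/def2-SVP in the gas phase.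

The free energy of activation is the difference in free energy between the saddle point and its starting state, the quantity that enters a rate constant. The harmonic treatment yields a 26.0 kcal/mol barrier in free energy (harmonic, 1 atm) above the separated molecules at ωB97M-V/def2-TZVP//B3LYP-D3(BJ)/def2-SVP in the gas phase. Treating the low modes after Grimme yields a 26.6 kcal/mol barrier in free energy (low modes after Grimme, 1 atm) above the separated molecules at ωB97M-V/def2-TZVP//B3LYP-D3(BJ)/def2-SVP in the gas phase. The standard state is the remaining choice, and the harmonic treatment then stands at a 24.2 kcal/mol barrier in free energy (harmonic, 1 M) above the separated molecules at ωB97M-V/def2-TZVP//B3LYP-D3(BJ)/def2-SVP in the gas phase. With the Grimme treatment of the low modes, the same change of standard state brings a 24.7 kcal/mol barrier in free energy (low modes after Grimme, 1 M) above the separated molecules at ωB97M-V/def2-TZVP//B3LYP-D3(BJ)/def2-SVP in the gas phase.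

Every barrier so far starts from the separated molecules. The two partners also form a complex at the reactant end of the path, and that minimum is a starting point of its own. Counted from there, the step has a 13.5 kcal/mol barrier in electronic energy above the complex of the two partners at ωB97M-V/def2-TZVP//B3LYP-D3(BJ)/def2-SVP in the gas phase. The free-energy counterpart from that complex is a 16.0 kcal/mol barrier in free energy (low modes after Grimme, 1 M) above the complex of the two partners at ωB97M-V/def2-TZVP//B3LYP-D3(BJ)/def2-SVP in the gas phase. Counted from the complex of the two partners the barrier in electronic energy at B3LYP-D3(BJ)/def2-SVP in the gas phase is 4.7 kcal/mol higher than counted from the separated molecules. Keep basis-set superposition in mind: with a double-zeta basis, partners that sit close use each other's basis functions, so the complex and the saddle point both come out a few kcal/mol too low relative to the separated molecules.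

Where does the step lead? The step shows a reaction energy of -19.2 kcal/mol in electronic energy between the minima at the two ends of the path at B3LYP-D3(BJ)/def2-SVP in the gas phase. The same path has a reaction energy of -26.6 kcal/mol in electronic energy between the minima at the two ends of the path at ωB97M-V/def2-TZVP//B3LYP-D3(BJ)/def2-SVP in the gas phase.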